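What the forecaster could see was the drawn reaction, `C=[C:9](C)/[N:4]=[C:6](/O)[NH2:7]>>C=[C:9](C)[NH2:7].O[C:6]#[N:4]`, the list of bonds that change, and the setting of the calculation; what it could not see was any energy, length or bond order. The drawings themselves say this much. In the reactant `C=[C:9](C)/[N:4]=[C:6](/O)[NH2:7]`, C9 carries a methyl group and a terminal methylene group and is bonded to N4; N4 is doubly bonded to C6, and C6 bears a hydroxyl group and the amino nitrogen N7. On the product side stand two molecules, `C=[C:9](C)[NH2:7]` and `O[C:6]#[N:4]`. Between the two pictures C9-N7 forms, C9-N4 breaks and C6-N7 breaks, and the four reacting atoms make up a ring of four at the saddle point.

The forecaster pictured a single four-centre event in which C9 would be partly bonded to both nitrogens at once. It reasoned that such a migration within a four-membered ring should be costly, since orbital overlap at the migrating terminus would be poor and the bonds to be broken would be strong sigma bonds between carbon and nitrogen. The forecaster thought that the methyl and methylene groups on C9 could support some positive character there, and that the hydroxyl group on C6 could help N4 carry negative character, so that the barrier should be softened somewhat. On the geometry, the forecaster argued that bonding at C9 should be roughly balanced between the two nitrogens. It therefore expected the breaking and the forming bond at C9 to stand at comparable partial lengths, stretched beyond a normal single bond, and it expected a central transition state.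

Now to what the calculation gives for the geometry. The saddle point shows C9-N7 at 1.74 Å and C9-N4 at 1.92 Å and C6-N7 at 1.47 Å at the transition state. For what follows, by bond order is meant the Wiberg bond order in the IAO basis, by charge the IAO charge, at B3LYP-D3(BJ)/def2-SVP on the data set's geometries. On how far the two bonds at C9 have come: C9-N7 has made 55% of its change in bond order at the transition state, and C9-N4 has made 56% of its change in bond order. The third bond, between C6 and the amino nitrogen, is a separate matter: C6-N7 has made 25% of its change in bond order. The ring as a whole is described by one figure: on average the three forming and breaking bonds stand at 45% of their change in bond order. The calculation also assigns a synchronicity of 0.78 at the transition state.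

The question of height needs a convention: the level is B3LYP-D3/TZVP in the gas phase and the energies are given in electronic energy, unless something else is named; a barrier is counted from the reactant as the data set optimised it on its own. The energies are the RGD1 data set's own, at B3LYP-D3/TZVP; the set assigned the saddle point to this reaction with a trained classifier and reports no path followed from it at a DFT level; bond orders and charges are ours, at B3LYP-D3(BJ)/def2-SVP on the data set's geometries. For the forward direction the calculation gives a barrier of 79.4 kcal/mol in electronic energy at B3LYP-D3/TZVP in the gas phase (above the reactant as the data set optimised it on its own). The balance of the two sides is a 24.5 kcal/mol reaction energy in electronic energy at B3LYP-D3/TZVP in the gas phase (between the molecules of the two sides, each as the data set optimised it on its own). For the way back the calculation gives a reverse barrier in electronic energy at B3LYP-D3/TZVP in the gas phase (above the separate products, each as the data set optimised it on its own) that comes to 54.9 kcal/mol.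

The verdicts can be taken item by item. On the forming bond: the blind forecast of 2.00 Å for C9-N7 at the transition state was 0.26 Å too long. On the breaking bond at the same carbon: the forecast of 1.95 Å for C9-N4 was 0.03 Å too long, which counts as a hit. On the character of the saddle point: the blind forecast that the transition state would be central holds: this is a central transition state. On the height: the blind forecast of 50.0 kcal/mol for the barrier in electronic energy at B3LYP-D3/TZVP in the gas phase (above the reactant as the data set optimised it on its own) was 29.4 kcal/mol too low.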